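What could the forecaster see? Only the drawn structures, the list of bonds that change, and the method. It saw no number. I put myself in the same seat and read the reaction: `C[N:3](C)[CH2:5][O:9][CH3:7]>>[O:9]=[CH2:5].C[N:3](C)[CH3:7]`.

The reactant is `[CH3:7][O:9][CH2:5][N:3](C)C`. N3 carries two methyl groups and the methylene carbon C5. C5 is bonded to O9, and O9 carries the methyl carbon C7. The products are `[CH2:5]=[O:9]` and `C[N:3](C)[CH3:7]`. I go through the bonds one by one. C7-N3 forms. C7-O9 breaks. C5-N3 breaks. C5-O9 rises to a double bond. The four reacting atoms N3, C5, O9 and C7 make a ring of four at the saddle point. That much is on the page.

Now the forecast. The forecaster pictured the lone pair of N3 attacking C7 and pushing O9 away. It reasoned that C5-N3 would loosen alongside, so that O9 could build the carbonyl group toward C5. The forecaster argued that a substitution at a methyl carbon should want nitrogen and oxygen on opposite sides. It reasoned that a ring of four would force a bent angle at C7, a poor geometry in the forecaster's view. The forecaster thought the reactant would also give up a stabilising interaction of the nitrogen lone pair with the neighbouring carbon-oxygen bond. It judged that the nucleophilic nitrogen and the emerging carbonyl group would help only somewhat. The barrier was therefore expected to be costly. For the geometry, the forecaster expected both C5-N3 and C7-N3 to be stretched beyond ordinary single bonds. It guessed that C7-N3 would be the slightly longer of the pair. The transition state was expected to be central.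

I turn to the geometry that the calculation gives. The saddle point shows lengths of 2.09 Å for C7-N3 and 2.11 Å for C7-O9 and 1.49 Å for C5-N3 at the transition state. How much bonding is left in each? A convention is needed here: the bond orders are of Wiberg's kind, in the IAO basis and the charges are IAO charges, at B3LYP-D3(BJ)/def2-SVP on the data set's geometries. The calculation gives a bond order of 0.44 for C7-N3 at the transition state, a bond order of 0.44 for C7-O9 and a bond order of 0.90 for C5-N3. The carbonyl bond in the making shows a bond order of 1.14 for C5-O9. On how far each has come: C7-N3 has made 43% of its change in bond order, and C7-O9 has made 55% of its change in bond order. For the third bond, C5-N3 has made 11% of its change in bond order. Across the set, the three forming and breaking bonds have made 36% of their change in bond order on average.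

Now I need energies. The convention comes with them: unless something else is named, an energy here is an electronic energy at B3LYP-D3/TZVP in the gas phase, and a barrier is counted from the reactant as the data set optimised it on its own. The energies are the RGD1 data set's own, at B3LYP-D3/TZVP; the set assigned the saddle point to this reaction with a trained classifier and reports no path followed from it at a DFT level; bond orders and charges are ours, at B3LYP-D3(BJ)/def2-SVP on the data set's geometries. The calculation gives a barrier of 65.6 kcal/mol in electronic energy at B3LYP-D3/TZVP in the gas phase (above the reactant as the data set optimised it on its own). Between the two sides it gives a reaction energy of 11.8 kcal/mol in electronic energy at B3LYP-D3/TZVP in the gas phase (between the molecules of the two sides, each as the data set optimised it on its own). For the back reaction it gives a reverse barrier of 53.8 kcal/mol in electronic energy at B3LYP-D3/TZVP in the gas phase (above the separate products, each as the data set optimised it on its own).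

Now the verdicts, item by item. On the height: the blind forecast of 52.0 kcal/mol for the barrier in electronic energy at B3LYP-D3/TZVP in the gas phase (above the reactant as the data set optimised it on its own) came out 13.6 kcal/mol too low. On the new bond to nitrogen: the blind forecast of 2.15 Å for C7-N3 at the transition state came out 0.06 Å too long, which counts as a hit. On the old bond to nitrogen: the forecast of 2.05 Å for C5-N3 came out 0.56 Å too long. On the position of the saddle point: the blind forecast that the transition state would be central does not hold: this is an early transition state.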